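A: Here is the structure: `Cc1c(Oc2nccc3occc23)c[cH:3][c:10](-[c:5]2[cH:2]ccc3nc[cH:4][n:8]32)[c:6]1[CH3:1]`. Behind energies and geometries stands a neural network potential, OrbMol v2.
B: Start at the far end, with the five-membered ring that holds an oxygen, fused to a six-membered ring that holds a nitrogen.
A: That pair hangs from an ether oxygen on a benzene ring. The ring carbon beside the ether carries a methyl group, and the carbon after it carries another.
B: Then comes C6, with a third methyl group?
A: No, C6 carries the second methyl group of that pair of neighbours, and C6 is bonded to C10. From C10 a single bond runs to C5 of another fused pair, where N8 is shared by a six-membered ring and a five-membered ring.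
B: Then C5-C10 is the moving part. What happens here is a turn around the bond linking two aromatic rings, by way of the flat form.
A: Now read the four atoms that flank that bond. Around C5-C10, C2 bears a hydrogen, N8 belongs to a fused ring, C3 bears a hydrogen and C6 bears a methyl group.
B: Which atoms meet when both rings lie in one plane?
A: At the top of the barrier N8 faces C3 and C2 faces C6.
B: How far do the rings turn along the way?
A: In the starting form the twist of one ring against the other is about 70°, at the top of the barrier 3°, in the final form about 70°. The torsion N8-C5-C10-C6 is 176° at the top of the barrier.
B: Which hydrogens come nearest each other?
A: Where N8 passes C3, the nearest approach is H4···H3 at 1.68 Å. Where C2 passes C6, H2···H1 closes to 1.94 Å at the top of the barrier.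
B: What do the bond itself and the angle at C10 do?
A: C5-C10 measures 1.50 Å at the top of the barrier, against 1.48 Å in the starting form and 1.48 Å in the final form. In the starting form the angle C5-C10-C3 is 118°, at the top of the barrier 120°, in the final form 118°.
B: What stands behind these geometries?
A: The potential approximates ωB97M-V in def2-TZVPD.
B: And what scale do we read the energies on?
A: Barriers start from the first minimum, as gas-phase electronic energy.
B: The rotation then costs a climb of 21.7 kcal/mol to the saddle point.
A: The barrier comes from one starting conformer.
B: How do the two ends compare?
A: End minus start is 0.1 kcal/mol, too little to call one the lower. Only this passage was computed, not the one that brings N8 past C6.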